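What can be trusted before any energy is named? Only the drawing: `FC[C:6]#[CH:9].C[S:4][OH:7]>>C[S@:4]([C:6](CF)=[CH2:9])=[O:7]`. On the left, C6 carries a fluoromethyl group and is triply bonded to C9, the terminal carbon with its own hydrogen. In the other molecule, S4 carries a methyl group and O7, and O7 carries H7. On the right, S4 is bonded to its methyl group, to O7 and to C6, while the former H7 stands on C9.

As drawn, from left to right, this step is a syn addition of a sulfenic acid to an alkyne over five centres, giving the vinyl sulfoxide.

Which bonds have to change? C9-H7 forms, C6-S4 forms and O7-H7 breaks: two bonds form and one breaks. C9-C6, triple on the left, is drawn double on the right, and S4-O7 goes from single to double.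

A careful reader asks next where the structures come from. The saddle point and the minima on both sides were optimised at B3LYP-D3(BJ)/def2-SVP, and every other level is a single point on those geometries. For the energies, energies are given in electronic energy at B3LYP-D3(BJ)/def2-SVP in the gas phase and a barrier is counted from the separated molecules, unless something else is named.

Three things remain open. How far does the barrier differ from level to level while the structures stay the same? How high is the barrier at each level? What energy separates the two sides of the reaction at each level?

Take the shifts, and begin with the nearest level by name. From B3LYP-D3(BJ)/def2-SVP to B3LYP/def2-SVP//B3LYP-D3(BJ)/def2-SVP the barrier, counted from the separated molecules, rises by 5.6 kcal/mol; both barriers are in electronic energy in the gas phase. What happens with another functional on the same basis set? From B3LYP-D3(BJ)/def2-SVP to PBE0-D3(BJ)/def2-SVP//B3LYP-D3(BJ)/def2-SVP the barrier, counted from the separated molecules, falls by 2.7 kcal/mol; both barriers are in electronic energy in the gas phase. And with another functional on another basis set? From B3LYP-D3(BJ)/def2-SVP to M06-2X/6-311+G(d,p)//B3LYP-D3(BJ)/def2-SVP the barrier, counted from the separated molecules, rises by 8.5 kcal/mol; both barriers are in electronic energy in the gas phase.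

A shift gives the gap between two levels and leaves the barriers themselves still to be named. What are they, in the same order? The reference value is a 6.2 kcal/mol barrier at B3LYP-D3(BJ)/def2-SVP in the gas phase, in electronic energy, above the separated molecules. Beside it stands an 11.8 kcal/mol barrier at B3LYP/def2-SVP//B3LYP-D3(BJ)/def2-SVP in the gas phase, in electronic energy, above the separated molecules. Next comes a 3.5 kcal/mol barrier at PBE0-D3(BJ)/def2-SVP//B3LYP-D3(BJ)/def2-SVP in the gas phase, in electronic energy, above the separated molecules. The last of the series is a 14.7 kcal/mol barrier at M06-2X/6-311+G(d,p)//B3LYP-D3(BJ)/def2-SVP in the gas phase, in electronic energy, above the separated molecules.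

One question is left: what energy lies between the separate molecules and the vinyl sulfoxide? The reference value here is a reaction energy of -29.4 kcal/mol at B3LYP-D3(BJ)/def2-SVP in the gas phase, in electronic energy, between the separate, relaxed molecules of the two sides. Beside it stands a reaction energy of -23.2 kcal/mol at B3LYP/def2-SVP//B3LYP-D3(BJ)/def2-SVP in the gas phase, in electronic energy, between the separate, relaxed molecules of the two sides. Next comes a reaction energy of -33.6 kcal/mol at PBE0-D3(BJ)/def2-SVP//B3LYP-D3(BJ)/def2-SVP in the gas phase, in electronic energy, between the separate, relaxed molecules of the two sides. The series closes with a reaction energy of -23.1 kcal/mol at M06-2X/6-311+G(d,p)//B3LYP-D3(BJ)/def2-SVP in the gas phase, in electronic energy, between the separate, relaxed molecules of the two sides. Outside that comparison, ωB97M-V/def2-TZVP, which benchmarks usually find more accurate, gives this step a barrier of 12.0 kcal/mol and a reaction energy of -33.2 kcal/mol on the same geometries.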